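`COC(=O)[N-:7]/[N+:6](C)=[N:9]/C.FC(F)(F)[C:2]#[CH:4]>>COC(=O)[N:7]1[N:6](C)[N:9](C)[C:2](C(F)(F)F)=[CH:4]1`

`COC(=O)[N-:7]/[N+:6](C)=[N:9]/C.Cl[C:2]#[CH:4]>>COC(=O)[N:7]1[N:6](C)[N:9](C)[C:2](Cl)=[CH:4]1`

Read from left to right, both reactions drawn here are of one class: each is a 1,3-dipolar cycloaddition of an azimine to an alkyne.

Same in both, the trifluoromethyl member and the chloro member alike: the azimine `COC(=O)[N-:7]/[N+:6](C)=[N:9]/C`. Its reacting chain runs N7, N6, N9. N7 carries the formal negative charge and the methoxycarbonyl group. N6 carries the formal positive charge and a methyl group. N9, double-bonded to N6, carries the other methyl group.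

The partner is a terminal alkyne each time, with its hydrogen on C4 and its substituent on C2: `FC(F)(F)[C:2]#[CH:4]` in the trifluoromethyl member, `Cl[C:2]#[CH:4]` in the chloro member.

Bond changes, the same for both: two bonds form, N9-C2 and N7-C4. N9-N6 drops to a single bond. C2-C4, a triple bond in the alkyne, is a double bond in the product. No bond breaks outright in the drawing.

The one changed group sits on C2: a trifluoromethyl group in the trifluoromethyl member, a chlorine atom in the chloro member. It is bonded directly to a reacting atom, as C2 is one end of the new bond N9-C2.

Products: `COC(=O)[N:7]1[CH:4]=[C:2](C(F)(F)F)[N:9](C)[N:6]1C` for the trifluoromethyl member, `COC(=O)[N:7]1[CH:4]=[C:2](Cl)[N:9](C)[N:6]1C` for the chloro member. Each is a neutral five-membered ring of N7, N6, N9, C2 and C4. The methyl groups stay on N6 and N9, the methoxycarbonyl group stays on N7, and the changed group stays on C2.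

No structure is optimised anew for either level: the geometries are those of B3LYP-D3(BJ)/def2-SVP; a gap is called only where it is larger than 1.0 kcal/mol; electronic energy and the gas phase hold for every barrier here; for either member a barrier is the height above the separated molecules.

At M06-2X/def2-TZVP the barrier is 6.7 kcal/mol for the trifluoromethyl member and 13.2 kcal/mol for the chloro member; between the two lies a gap of 6.5 kcal/mol, the trifluoromethyl member being the lower.

At ωB97M-V/def2-TZVP the calculation gives 6.0 kcal/mol for the trifluoromethyl member and 12.3 kcal/mol for the chloro member: the two lie 6.3 kcal/mol apart, and the trifluoromethyl member has the lower barrier.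

From M06-2X/def2-TZVP to ωB97M-V/def2-TZVP the trifluoromethyl member's barrier moves by -0.7 kcal/mol and the chloro member's by -0.9 kcal/mol; the chloro member's barrier less the trifluoromethyl member's makes a gap of +6.5 kcal/mol before the change and of +6.3 kcal/mol after, a move of 0.2 kcal/mol.

Taking the counted pairs of the class together, 570 pairs of 377 reactions, the sizes of the moves have these medians: 1.0 kcal/mol for a barrier, 0.4 kcal/mol for a gap; for eight of ten gaps the move is 0.8 kcal/mol or less; of the 402 pairs whose gap is called at M06-2X/def2-TZVP, the order is kept at ωB97M-V/def2-TZVP by 358, turned round by none and too close to call for 44; the count holds this pair too.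

Where a further pair of the class comes in, the gap at ωB97M-V/def2-TZVP is estimated as the gap at M06-2X/def2-TZVP, plus or minus 0.8 kcal/mol in eight cases of ten; a single barrier is another matter: its median move, 1.0 kcal/mol, is at least twice the gap's, 0.4 kcal/mol; these numbers leave aside how near either level comes to the truth.

This pair's gap moves by 0.2 kcal/mol, within the 0.8 kcal/mol that eight of ten keep; the order of the two holds, with the trifluoromethyl member the lower at M06-2X/def2-TZVP as at ωB97M-V/def2-TZVP.

How often such an estimate holds was counted on some computed cases of the class; for further cases it may hold less often.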